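`C[C:3](C)(/[CH:7]=[CH:5]/c1cccc(C#N)c1)[O:1][C:4]#[N:8]`

The bond to be made is N8-C5 and the bond to be broken is O1-C3, in this reaction: `C[C:3](C)(/[CH:7]=[CH:5]/c1cccc(C#N)c1)[O:1][C:4]#[N:8]>>C[C:3](C)=[CH:7][C@@H:5](c1cccc(C#N)c1)[N:8]=[C:4]=[O:1]`.

As drawn, from left to right, this step is a [3,3]-sigmatropic rearrangement of an allylic cyanate or thiocyanate to an isocyanate or isothiocyanate.

What is the reactant? Its O1 links C3 to C4, and C4 is bonded to N8 by a triple bond; these three atoms, O1, C4 and N8, are the cyanate group. C3 carries two methyl groups besides O1 and C7. C7 is joined to C5 by a double bond, drawn with C3 and the aryl group on opposite sides. C5 bears one hydrogen and a benzene ring with a cyano group in the meta position.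

What is the product? N8, C4 and O1 are now an isocyanate group, attached through N8 to C5. C5 carries N8, C7, a hydrogen and the aryl group. These are four different groups, and C5 is a stereocentre, drawn with one configuration.

Which other bonds differ between the two drawings? C4-O1 rises to a double bond. C3-C7 rises to a double bond as well. C7-C5 drops to a single bond. N8-C4 is drawn triple in the reactant and double in the product.

Which atoms make up the ring at the saddle point? O1, C3, C7, C5, N8 and C4 are the reacting atoms there, a ring of six atoms.

Every structure stays as optimised in the gas phase; a solvent model changes the energy alone; each barrier stands above the reactant at its lowest located minimum; the barriers told here are electronic energies, all at B3LYP-D3(BJ)/def2-SVP.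

For this step a barrier of 7.3 kcal/mol in a conductor-like polarizable continuum model of acetonitrile stands beside one of 6.9 kcal/mol in the SMD (solvation model based on density) continuum model of acetonitrile; the shift with the change of model is -0.4 kcal/mol.

Across the 384 steps counted in this class, a median shift of -0.7 kcal/mol is found, and a span of -1.3 kcal/mol to -0.3 kcal/mol for eight of ten; this step is one of the counted; it lies within that span.

Turning to a further step of this class, the class's rule gives that step's barrier in the SMD model of acetonitrile as the one in the conductor-like model of acetonitrile less 0.7 kcal/mol, in most cases within 0.6 kcal/mol (so far does the span reach from its median); such a margin leaves each model's own error aside; the margin of this class is larger than half of its median shift (0.6 kcal/mol against 0.7 kcal/mol): in eight of ten counted steps the barrier shifts the same way, by -1.3 kcal/mol at one end and -0.3 kcal/mol at the other.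

For the step at hand, 7.3 kcal/mol less 0.7 kcal/mol gives 6.6 kcal/mol; in the SMD model of acetonitrile the calculation finds 6.9 kcal/mol; the gap, 0.3 kcal/mol, lies inside the margin; the barrier in the conductor-like model of acetonitrile, left as it is, lies 0.4 kcal/mol from the value computed in the SMD model of acetonitrile.

How often such an estimate holds was counted on some computed cases of the class; for further cases it may hold less often.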